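`Fc1ccccc1[C:1]#[N+:9][S-:5].CS[CH:4]=[CH2:2]`

Student: what happens to the barrier when the 2-fluorophenyl group on C1 of the dipole is exchanged for a methoxymethyl group?

Good question, and we can begin with the drawings alone. The two dipoles are `Fc1ccccc1[C:1]#[N+:9][S-:5]` and `COC[C:1]#[N+:9][S-:5]`. Each has the chain of C1, N9 and S5, and the two differ only in the group on C1. The alkene is the same in both reactions, `[CH2:2]=[CH:4]SC`. Its C4 carries the methylthio group and its C2 is a bare methylene end. C1-C4 forms, and S5-C2 forms. The product has a five-membered ring with nitrogen and sulfur side by side. The varied group sits directly on an atom that gains a bond.

Now consider what a forecaster made of this with no numbers at hand. The forecaster reasoned that the aryl ring would conjugate with the dipole and stabilise it before reaction. It thought that this conjugation would be lost on the way to the transition state, at a cost in energy. The forecaster expected the ortho fluorine to stand near the approaching C4 and add a penalty. The methoxymethyl chain would have no conjugation to give up and could rotate away from the methylthio group. Its oxygen should also make the dipole a slightly better partner for the alkene. The forecaster concluded that the methoxymethyl member would have the lower barrier by a small margin.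

Now the energies. Unless something else is named, an energy here is an electronic energy at ωB97M-V/def2-TZVP on geometries from B3LYP-D3(BJ)/def2-SVP in the gas phase, and a barrier is counted from the separated molecules. The blind forecast that the methoxymethyl member would have the lower barrier holds: the barrier in electronic energy above the separated molecules at ωB97M-V/def2-TZVP//B3LYP-D3(BJ)/def2-SVP in the gas phase for the methoxymethyl member, 9.4 kcal/mol, is lower than that for the 2-fluorophenyl member, 10.9 kcal/mol. On the size of the gap, the blind forecast of 1.5 kcal/mol for the gap by which the methoxymethyl member would lie below the other, both barriers taken in electronic energy above the separated molecules at ωB97M-V/def2-TZVP//B3LYP-D3(BJ)/def2-SVP in the gas phase, came out exactly right, which counts as a hit. Going from the 2-fluorophenyl group to the methoxymethyl group on C1, the barrier in electronic energy above the separated molecules at ωB97M-V/def2-TZVP//B3LYP-D3(BJ)/def2-SVP in the gas phase of the methoxymethyl member lies 1.5 kcal/mol below that of the 2-fluorophenyl member.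

Next, look at each transition state. The varied group stands on C1. The bond to ask about here is C1-C4. C1-C4 at the transition state of the 2-fluorophenyl member, 2.27 Å, is longer than that bond at the transition state of the methoxymethyl member, 2.21 Å. The other new bond lies at the far end of the dipole. S5-C2 at the transition state of the methoxymethyl member, 2.69 Å, is longer than that bond at the transition state of the 2-fluorophenyl member, 2.63 Å.

How far has each bond come? By bond order is meant the Wiberg bond order in the IAO basis, at B3LYP-D3(BJ)/def2-SVP. At the transition state of the 2-fluorophenyl member, S5-C2 and C1-C4 are about equally far along. C1-C4 and S5-C2 are about equally far along at the transition state of the methoxymethyl member. The transition state is early in both members. The two members are about the same in the mean share of their change in bond order that the two forming bonds have made and the synchronicity, all at the transition state.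

Then there is the end of the step, the closed ring. The reaction energy in electronic energy between the separate, relaxed molecules of the two sides at ωB97M-V/def2-TZVP//B3LYP-D3(BJ)/def2-SVP in the gas phase for the methoxymethyl member, -52.8 kcal/mol, is lower than that for the 2-fluorophenyl member, -51.3 kcal/mol.

Does the barrier go along with the C1-C4 distance at the transition state in this pair?

In this pair the lower barrier in electronic energy above the separated molecules at ωB97M-V/def2-TZVP//B3LYP-D3(BJ)/def2-SVP in the gas phase goes with the shorter C1-C4 distance at the transition state.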